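Two bonds have to break in `C[O:4][C@@:2]1(C[N+](=O)[O-])[N:6]=[N:3]1>>C[O:4][C:2]C[N+](=O)[O-].[N:6]#[N:3]`: C2-N6 and C2-N3, and the drawing shows none that forms. As drawn, from left to right, this step is a loss of dinitrogen from a diazirine to a carbene. The reactant carries a three-membered ring of one carbon and two nitrogens, and the ring carbon also bears a methoxy group and a nitromethyl group. On the product side that carbon keeps both groups and has lost both ring bonds, while the two nitrogens leave as one molecule.

How high is the saddle point between these two ends? And what does a single number for it leave open: which kind of energy, and counted from which zero? A sceptic wants those settled before taking any figure. The convention comes here: the level is ωB97M-V/def2-TZVP//B3LYP-D3(BJ)/def2-SVP in the gas phase and the energies are given in electronic energy, unless something else is named; a barrier is counted from the reactant at its lowest located minimum.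

The calculation finds a barrier of 28.8 kcal/mol in electronic energy above the reactant at its lowest located minimum at ωB97M-V/def2-TZVP//B3LYP-D3(BJ)/def2-SVP in the gas phase. Electronic energy alone leaves out the vibrations of the two structures, though. What do they contribute? Next comes a barrier of 26.9 kcal/mol in electronic energy with zero-point energy above the reactant at its lowest located minimum at ωB97M-V/def2-TZVP//B3LYP-D3(BJ)/def2-SVP in the gas phase. Going from electronic energy to electronic energy with zero-point energy at B3LYP-D3(BJ)/def2-SVP in the gas phase lowers the barrier, counted from the reactant at its lowest located minimum, by 1.9 kcal/mol. The thermal terms are the next thing to ask about, and here the saddle point stands at a barrier of 27.0 kcal/mol in enthalpy above the reactant at its lowest located minimum at ωB97M-V/def2-TZVP//B3LYP-D3(BJ)/def2-SVP in the gas phase.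

A free energy needs two further choices: how the low modes are handled and which standard state applies. With harmonic modes, the calculation has a barrier of 27.3 kcal/mol in free energy (harmonic, 1 atm) above the reactant at its lowest located minimum at ωB97M-V/def2-TZVP//B3LYP-D3(BJ)/def2-SVP in the gas phase. Treating the low modes after Grimme brings a barrier of 27.0 kcal/mol in free energy (low modes after Grimme, 1 atm) above the reactant at its lowest located minimum at ωB97M-V/def2-TZVP//B3LYP-D3(BJ)/def2-SVP in the gas phase. The standard state is the reference pressure or concentration to which each species is referred when its free energy is quoted. With that reference changed, harmonic modes give a barrier of 27.3 kcal/mol in free energy (harmonic, 1 M) above the reactant at its lowest located minimum at ωB97M-V/def2-TZVP//B3LYP-D3(BJ)/def2-SVP in the gas phase. Low modes after Grimme on the new reference give a barrier of 27.0 kcal/mol in free energy (low modes after Grimme, 1 M) above the reactant at its lowest located minimum at ωB97M-V/def2-TZVP//B3LYP-D3(BJ)/def2-SVP in the gas phase.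

From where is the count made? The step starts from one molecule, so there is no complex of two partners to weigh against separated molecules. The minimum at the end of the path is still a starting point to check, and from there the calculation has a barrier of 28.8 kcal/mol in electronic energy above the minimum at the reactant end of the path at ωB97M-V/def2-TZVP//B3LYP-D3(BJ)/def2-SVP in the gas phase.

Where does the step lead? The step shows a 0.7 kcal/mol reaction energy in electronic energy between the minima at the two ends of the path at B3LYP-D3(BJ)/def2-SVP in the gas phase. It ends with a -2.8 kcal/mol reaction energy in electronic energy between the minima at the two ends of the path at ωB97M-V/def2-TZVP//B3LYP-D3(BJ)/def2-SVP in the gas phase.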